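Let us start with what sits on the board: `O=c1o[cH:6][c:3](-c2ccccc2)[cH:4][cH:2]1.CC(=O)[C:7]#[CH:1]>>CC(=O)[C:7]1=[CH:1][C@H:2]2C(=O)O[C@@H:6]1[C:3](c1ccccc1)=[CH:4]2`. The pyrone is a six-membered ring. C6 carries the ring oxygen, C2 stands next to the ring carbonyl carbon, and C3 carries the phenyl group, with C4 between C3 and C2. On the alkyne, C7 carries the acetyl group and C1 carries a hydrogen. Reading the drawing, two bonds form, C2-C1 and C6-C7, and the ring oxygen and the carbonyl carbon end up as a bridge between C2 and C6. C4-C3 rises to a double bond, C3-C6 and C2-C4 drop to single bonds, and C1-C7 drops to a double bond.

As drawn, from left to right, this step is a Diels-Alder reaction of a 2-pyrone with an alkyne.

What should follow from these structures alone? The forecaster reasoned that both new bonds would grow through one transition state with no intermediate. It reasoned, mistakenly, that the ring oxygen would make C6 the most electron-rich end of the diene; that oxygen in fact enriches the far end, C2. The forecaster expected C6 to engage C7 at the acetyl end, and it expected C6-C7 to run ahead of C2-C1. The phenyl group on C3 should help spread the charge developing at the other end. As for the height of the climb, the forecaster argued that the pyrone would have to give up the stabilisation of its conjugated ring. It expected the acetyl-bearing alkyne to be a reactive partner and the phenyl group to extend the conjugation of the diene. The forecaster pictured partial bonds stretched but unformed at the transition state, so that state should be central.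

Now we follow the path. The level is B3LYP-D3(BJ)/def2-SVP in the gas phase and the energies are given in electronic energy, unless something else is named; a barrier is counted from the complex of the two partners. The bond orders are of Wiberg's kind, in the IAO basis and the charges are IAO charges. Our eyes go to C2-C1 and C6-C7: 2% into the stretch of the path in which the bonds change, the electronic energy at B3LYP-D3(BJ)/def2-SVP in the gas phase stands at 12.7 kcal/mol above the complex of the two partners; C2-C1 is 2.58 Å long (bond order 0.06), C6-C7 is 2.69 Å long (0.05).

Where does the transition state lie in that stretch? The transition state comes at 40% of the stretch of the path in which the bonds change. The blind forecast that the transition state would be central does not hold: judged by how far the bond changes have come at the transition state, 34% on average (under 40% early, over 60% late), the transition state is early; the per cent of the stretch says where it lies on the way, which is another measure.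

How high is the climb to it? The calculation gives a barrier in electronic energy above the complex of the two partners at ωB97M-V/def2-TZVP//B3LYP-D3(BJ)/def2-SVP in the gas phase that comes to 25.9 kcal/mol. Beside that stands a barrier in electronic energy above the complex of the two partners at B3LYP-D3(BJ)/def2-SVP in the gas phase that comes to 23.9 kcal/mol. The blind forecast of 23.0 kcal/mol for the barrier in electronic energy above the complex of the two partners at B3LYP-D3(BJ)/def2-SVP in the gas phase was 0.9 kcal/mol too low, which counts as a hit.

Now the two new bonds, each on its own. C2-C1 reaches half of its change at 48% of the stretch of the path in which the bonds change, and C6-C7 reaches half of its change at 55% of that stretch. The blind forecast that C6-C7 would change before C2-C1 along the path has the numbers leaning against it: they put C2-C1 ahead, though not by enough on every measure for a firm call. As for the shape of the path, the forecast that the path would run in one stage holds: the path has a single stage.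

We look again at C2-C1 and C6-C7: 96% into the stretch of the path in which the bonds change, the electronic energy at B3LYP-D3(BJ)/def2-SVP in the gas phase stands at 17.3 kcal/mol below the complex of the two partners; C2-C1 is 1.58 Å long (bond order 0.95), C6-C7 is 1.59 Å long (0.92). The point at 96% of that stretch is not the path's end: its energy stands 15.8 kcal/mol above the minimum at the product end of the path. The step as a whole has a reaction energy in electronic energy between the minima at the two ends of the path at B3LYP-D3(BJ)/def2-SVP in the gas phase that comes to -33.1 kcal/mol.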